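Let us start with what stands on the board: `O=c1o[cH:4][cH:5][cH:2][c:8]1F.CS[C:1]#[CH:3]>>CS[C:1]1=[CH:3][C@:8]2(F)C(=O)O[C@H:4]1[CH:5]=[CH:2]2`. The pyrone is a ring of six atoms. In it, C8 carries the fluorine and sits next to the carbonyl carbon, while C4 carries a hydrogen and sits next to the ring oxygen. C5 and C2 lie between them, so the ring runs C4, C5, C2, C8. On the alkyne, C1 carries the methylthio group and C3 carries a hydrogen.

The step drawn here, read from left to right, is a Diels-Alder reaction of a 2-pyrone with an alkyne.

Two bonds form, C8-C3 and C4-C1. C3-C1 drops to a double bond, C8-C2 and C5-C4 drop to single bonds, and C2-C5 rises to a double bond.

What would we look for with the structures alone in front of us? The forecaster reasoned that the pyrone would be the electron-poor partner and that the sulfur would make C3 the electron-rich end of the alkyne. It reasoned that C8-C3 should change before C4-C1, since the bare terminal C3 would meet the fluorinated C8 beside the carbonyl. It thought that C4-C1 should trail, since the methylthio group would have to pass the ring oxygen. The forecaster expected both bonds to form in the same saddle region with no intermediate, so one stage should carry the whole path. The forecaster thought that giving up the ring's conjugation would cost energy, and that the pairing of pyrone and alkyne would lower the barrier. The forecaster expected a central transition state, since the reaction should release energy but should also demand reorganisation of the ring.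

Now two conventions for the board. Energies are given in electronic energy at B3LYP-D3(BJ)/def2-SVP in the gas phase, unless something else is named, and a barrier is counted from the complex of the two partners. By bond order is meant the Wiberg bond order in the IAO basis.

We put our finger on C8-C3 and C4-C1 and walk along the path from the reactant end. At 26% of the stretch of the path in which the bonds change the electronic energy at B3LYP-D3(BJ)/def2-SVP in the gas phase is 18.6 kcal/mol above the complex of the two partners, with C8-C3 at 2.33 Å (bond order 0.17), C4-C1 at 2.43 Å (0.15).

Where does the transition state lie? The transition state comes at 41% of the stretch of the path in which the bonds change. The blind forecast that the transition state would be central does not hold: the two forming bonds have made 32% of their change in bond order at the transition state, on average: by that measure (under 40% early, over 60% late) it is early; where it lies on the way, in per cent of the stretch, is another measure.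

How high is that saddle? The calculation gives a barrier in electronic energy above the complex of the two partners at ωB97M-V/def2-TZVP//B3LYP-D3(BJ)/def2-SVP in the gas phase that comes to 23.9 kcal/mol. On the path itself we have a barrier in electronic energy above the complex of the two partners at B3LYP-D3(BJ)/def2-SVP in the gas phase that comes to 21.1 kcal/mol. The blind forecast of 23.0 kcal/mol for the barrier in electronic energy above the complex of the two partners at B3LYP-D3(BJ)/def2-SVP in the gas phase came out 1.9 kcal/mol too high, which counts as a hit.

Do C8-C3 and C4-C1 change together or one after the other? The blind forecast that C8-C3 would change before C4-C1 along the path does not hold: along the path C8-C3 and C4-C1 change together. C8-C3 reaches half of its change at 53% of the stretch of the path in which the bonds change; C4-C1 reaches half of its change at 53% of that stretch. The blind forecast that the path would run in one stage holds: the path runs in one stage.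

Now we go past the saddle and stay with C8-C3 and C4-C1. At 97% of the stretch of the path in which the bonds change the electronic energy at B3LYP-D3(BJ)/def2-SVP in the gas phase is 20.3 kcal/mol below the complex of the two partners, with C8-C3 at 1.65 Å (bond order 0.89), C4-C1 at 1.63 Å (0.92).

At 97% of that stretch the path is not yet at its end: the energy there lies 13.6 kcal/mol above the minimum at the product end of the path. The step has a reaction energy of -33.9 kcal/mol in electronic energy between the minima at the two ends of the path at B3LYP-D3(BJ)/def2-SVP in the gas phase.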